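Let us put the step on the board, labels and all: `Br[C:10](=[CH2:3])/[CH:7]=[CH:1]\[CH:4]=[CH:6]/[CH3:9]>>Br/[C:10]([CH3:3])=[CH:7]/[CH:1]=[CH:4]\[CH:6]=[CH2:9]`. The forecaster pictured the two cis double bonds letting the chain coil, which would bring C9 close to C3. The step drawn here, read from left to right, is a [1,7]-sigmatropic hydrogen shift.

We read the drawing together. C9 is the methyl carbon at one end of a chain of seven carbons, C3 is the methylene carbon at the other end, and C10 next to C3 carries the bromine. H9 sits on C9 in the reactant and on C3 in the product, so H9-C9 breaks and H9-C3 forms. The double bonds shift along the chain: C10-C3 drops to a single bond, C7-C10 rises to a double bond, C1-C7 drops to a single bond, C4-C1 rises to a double bond, C6-C4 drops to a single bond and C9-C6 rises to a double bond.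

The forecaster reasoned that a hydrogen moving across the coiled chain would pass through a cyclic transition state. The forecaster judged the energy balance of the step to be close to neutral. It reasoned that a terminal alkene and a methyl-capped alkene would give way to a trisubstituted alkene bearing the bromine and a monosubstituted terminal alkene. With so even a balance, the transition state should be close to symmetric and central. The forecaster expected H9-C9 and H9-C3 to stretch to roughly the same length, with H9-C3 marginally the longer of the two. The forecaster reasoned that the barrier would be an enthalpic climb plus an entropic cost. That cost should come from the lost rotational freedom of the methyl group and the ordering of the coiled chain.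

Now we turn to the calculation and walk along the path of the hydrogen. We begin where H9 sits on C9, with an H9-C9 distance of 1.11 Å at the reactant end of the path. Moving on, the optimised structure has an H9-C9 distance of 1.36 Å at the transition state. The forecast of 1.40 Å for H9-C9 is 0.04 Å longer than the calculated value and counts as a hit. On the receiving side we read an H9-C3 distance of 1.37 Å. The forecast of 1.43 Å for H9-C3 is 0.06 Å longer than the calculated value and counts as a hit. At the other end of our walk, the former H9 sits on C3 with an H9-C3 distance of 1.10 Å at the product end of the path.

We want a second measure beside the lengths. By bond order is meant the Wiberg bond order in the IAO basis, by charge the IAO charge, at B3LYP-D3(BJ)/def2-SVP. Around the moving hydrogen the calculation has a bond order of 0.44 for H9-C3 at the transition state and a bond order of 0.46 for H9-C9. Along the chain we read a bond order of 1.36 for C9-C6, a bond order of 1.40 for C4-C1 and a bond order of 1.42 for C7-C10. The three bonds that alternate with these show a bond order of 1.37 for C10-C3, a bond order of 1.43 for C1-C7 and a bond order of 1.46 for C6-C4.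

Next we set the charges of the three reacting atoms in pairs. H9 carries 0.14 e on H9 at the reactant end of the path and 0.16 e on H9 at the transition state. For the carbon it leaves we have -0.39 e on C9 at the reactant end of the path and -0.34 e on C9 at the transition state. For the carbon it reaches we have -0.29 e on C3 at the reactant end of the path and -0.34 e on C3 at the transition state.

How far have the two bonds to hydrogen come? H9-C3 has covered 47% of the way to its product bond order, and H9-C9 has covered 51% of the way to its product bond order. The two forming and breaking bonds have made 49% of their change in bond order on average. The calculation adds a synchronicity of 0.96 at the transition state. H9-C9 and H9-C3 are about equally far along at the transition state. Along the path the bonds change in one stage. Concerning the look of the saddle point, the blind forecast that the transition state would be central holds: the transition state is central.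

That leaves the height of the climb. Barriers are counted from the reactant at its lowest located minimum; unless something else is named they are given in free energy (harmonic, 1 atm), in the gas phase, at ωB97M-V/def2-TZVP//B3LYP-D3(BJ)/def2-SVP. For the walk from C9 to C3, the calculation gives a 25.7 kcal/mol barrier in free energy (harmonic, 1 atm) above the reactant at its lowest located minimum at ωB97M-V/def2-TZVP//B3LYP-D3(BJ)/def2-SVP in the gas phase. The blind forecast of 25.0 kcal/mol for the barrier in free energy (harmonic, 1 atm) above the reactant at its lowest located minimum at ωB97M-V/def2-TZVP//B3LYP-D3(BJ)/def2-SVP in the gas phase lies 0.7 kcal/mol under the calculated value and counts as a hit.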